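Start with me at the reactant end of the path, where every bond stands as drawn. The reaction is `[BH3-:9][NH3+:7].FC(F)[C:1](c1ccccc1Cl)=[O:6]>>[BH2:9][NH2:7].FC(F)[C@H:1](c1ccccc1Cl)[OH:6]`. The step drawn here, read from left to right, is a transfer of two hydrogens from an amine borane to a carbonyl group.

Take the left side one molecule at a time. One partner is `[BH3-:9][NH3+:7]`: you see boron and nitrogen joined to each other, with a formal negative charge on B9 and a formal positive charge on N7. Each of the two atoms carries three hydrogens, and we single out two of them: H9 on B9 and H7 on N7. Now the other partner, `[O:6]=[C:1](c1ccccc1Cl)C(F)F`. Its carbonyl carbon C1 is double-bonded to O6, and C1 also carries a difluoromethyl group and a benzene ring with a chlorine on the carbon next to the point of attachment.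

Now read across the arrow. H9 has gone from B9 to C1, and H7 has gone from N7 to O6. So two bonds form, H9-C1 and H7-O6, and two break, B9-H9 and H7-N7. C1-O6 drops to a single bond, and O6 now carries the former H7 as a hydroxyl group. The formal charges on B9 and N7 are gone on the right, and C1 has become a stereocentre.

Two conventions, and then we walk the path. Unless something else is named, an energy here is an electronic energy at B3LYP-D3(BJ)/def2-SVP in the gas phase, and a barrier is counted from the complex of the two partners. The bond orders are of Wiberg's kind, in the IAO basis.

Now follow H9 and H7 along the path from the reactant end. Where does the transition state lie? The transition state lies at 46% of the stretch of the path in which the bonds change. Stop there and look at the bonds to H9 and H7: at 46% of the stretch of the path in which the bonds change the electronic energy at B3LYP-D3(BJ)/def2-SVP in the gas phase is 6.5 kcal/mol above the complex of the two partners, with H7-O6 at 1.42 Å (bond order 0.25), H9-C1 at 1.42 Å (0.39), H7-N7 at 1.12 Å (0.64), B9-H9 at 1.37 Å (0.52).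

How high is the climb? The calculation gives a barrier of 6.5 kcal/mol in electronic energy above the complex of the two partners at B3LYP-D3(BJ)/def2-SVP in the gas phase. Beside it stands a barrier of 9.0 kcal/mol in electronic energy above the complex of the two partners at ωB97M-V/def2-TZVP//B3LYP-D3(BJ)/def2-SVP in the gas phase.

How much of the change in bond order is done at the transition state? The four forming and breaking bonds have made 36% of their change in bond order at the transition state, on average: by that measure (under 40% early, over 60% late) it is early; where it lies on the way, in per cent of the stretch, is another measure. Along the path the bonds change in one stage. Take B9 now, the atom that carries H9 on the left. At the transition state, B9-H9 is further along than H7-N7, and at the transition state, H7-O6 is less advanced than B9-H9.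

Next turn to O6 and C1, the two atoms that receive H7 and H9. At 76% of the stretch of the path in which the bonds change the electronic energy at B3LYP-D3(BJ)/def2-SVP in the gas phase is 9.5 kcal/mol below the complex of the two partners, with H7-O6 at 0.99 Å (bond order 0.74), H9-C1 at 1.12 Å (0.79), H7-N7 at 1.70 Å (0.13), B9-H9 at 1.69 Å (0.12). At 76% of that stretch the path is not yet at its end: the energy there lies 12.3 kcal/mol above the minimum at the product end of the path. The calculation assigns the step a -21.8 kcal/mol reaction energy in electronic energy between the minima at the two ends of the path at B3LYP-D3(BJ)/def2-SVP in the gas phase.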